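What bonds change when acetic acid adds to this carbodiimide, and how high is the barrier of that step?

In `N=[C:8]=[NH:5].C[C:6](=[O:9])[OH:7]>>C[C:6]([O:9][C:8](=N)[NH2:5])=[O:7]`, C8 stands between two nitrogens, N5 and an unlabelled one, and each nitrogen carries one hydrogen. C6 of the acid carries a methyl group, the carbonyl oxygen O9 and the hydroxyl oxygen O7, which bears H7. The step drawn here, read from left to right, is an addition of a carboxylic acid to a carbodiimide over a ring of six, giving the O-acylisourea.

Two bonds form and one breaks. O7-H7 breaks and N5-H7 forms. C8-O9 forms, joining the carbonyl oxygen of the acid to the central carbon of the carbodiimide. On the acid side, O9-C6 drops to a single bond and C6-O7 rises to a double bond. N5-C8 drops to a single bond. In the product `C[C:6](=[O:7])[O:9][C:8](=N)[NH2:5]`, C8 bears O9, and N5 is an amino nitrogen with two hydrogens.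

The geometries come from B3LYP-D3(BJ)/def2-SVP; the barriers, electronic energies in the gas phase, count from the separated molecules. The barrier of this step: 11.7 kcal/mol at M06-2X/def2-TZVP; 11.0 kcal/mol at ωB97M-V/def2-TZVP; the move, -0.7 kcal/mol. The moves of 53 steps computed alike in its class have the median -1.3 kcal/mol; eight of ten are found in the span from -1.7 kcal/mol to -1.0 kcal/mol: this step lies over the upper end of that span. The ωB97M-V/def2-TZVP barrier of a next step computed alike is estimated from its M06-2X/def2-TZVP barrier by adding the class's median, and 0.4 kcal/mol is the allowance: in the class itself that held for eight of ten or more of the steps. This step itself: 11.7 kcal/mol at M06-2X/def2-TZVP against 11.0 kcal/mol at ωB97M-V/def2-TZVP, 0.7 kcal/mol apart; with the median added 10.4 kcal/mol, 0.6 kcal/mol apart: outside the allowance. This step is one of the 53 steps counted.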